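In the reaction as drawn, `C[C@:8]12[C@@H](C(F)(F)F)[C@H]([N+](=O)[O-])[C@H:4]([N:2]=[N:7]1)[N:6]=[N:9]2>>C[C:8]1=[N:7][N:2]=[CH:4][C@@H]([N+](=O)[O-])[C@@H]1C(F)(F)F.[N:6]#[N:9]`, a methyl group sits on C8 and a hydrogen on C4, the two carbons at which the breaking bonds end. As drawn, from left to right, this step is a retro-Diels-Alder loss of dinitrogen from the bicyclic adduct of an azine and an alkene. Next to C8 stands a ring carbon that carries a trifluoromethyl group and one hydrogen; next to C4 stands a ring carbon that carries a nitro group and one hydrogen. These two neighbouring carbons are bonded to each other. The nitro group carries formal charges, plus on its nitrogen and minus on one oxygen, and the molecule as a whole is neutral. Three bridges link C8 and C4 in the reactant: the nitrogen pair N7 and N2, the nitrogen pair N9 and N6, and the pair of substituted carbons. Each bridge holds two atoms, so the bicycle contains three six-membered rings. Each nitrogen bridge holds one double bond, N2-N7 in one and N9-N6 in the other. Two bonds break in this step: C8-N9 and N6-C4. Both tie the same bridge, the one that holds N9 and N6, to the rest of the bicycle. Seen from these two bonds, the surroundings differ: C8-N9 ends at the carbon with the methyl group and the trifluoromethyl-bearing neighbour, N6-C4 at the carbon with the hydrogen and the nitro-bearing neighbour. The pair N6 and N9 leaves as dinitrogen, and N9-N6, drawn double in the reactant, is drawn triple in the product. In the other nitrogen bridge, C8-N7 rises to a double bond, C4-N2 rises to a double bond, and N2-N7 drops to a single bond. The organic product is a monocycle: a six-membered ring of C8, N7, N2, C4 and the two substituted carbons. Along the chain from C8 to C4 the ring bonds run double, single, double. C8 and C4 each have four neighbours in the reactant and three in the product. The methyl group stays on C8, C4 keeps its hydrogen, and the trifluoromethyl and nitro groups stay on their carbons. Where on the path between these structures does the saddle point lie? Energies are electronic, at B3LYP-D3(BJ)/def2-SVP in the gas phase, counted from the minimum at the reactant end of the path; how far a bond has come means the share made of its change in Wiberg bond order between the path's two ends. 8.6 kcal/mol is the barrier, -37.0 kcal/mol the reaction energy. At the saddle point C8-N9 measures 1.82 Å (bond order 0.56) and N6-C4 measures 1.79 Å (bond order 0.58). On the mean the two breaking bonds have come 41% of their way at the saddle point; the 376 steps of its class computed alike show a median of 39%, eight of ten between 36% and 42%: this step lies at the upper edge of that span, within a point of its end. Of these steps the half with a reaction energy of -35.3 kcal/mol or under has its saddle points at a median of 38%, the other half at 39%: within a point of each other: in this class the two halves do not part; this step is of the more downhill half. Its class beside two others computed alike, in the order of their median reaction energies; each gives that median and the median of how far the bonds have come at the saddle points: this step's class, 376 steps: -35.3 kcal/mol, 39%; a transfer of two hydrogens from an amine borane to an imine, 82 steps: -20.6 kcal/mol, 38%; a loss of carbon dioxide from a 4-alkylidene beta-lactone to an allene, 60 steps: -3.3 kcal/mol, 61%. Within 3 points of the median of this step's class: there lie eight of ten or more of its steps, and so much a next step of the class has to allow for.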